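Start with the bonds that have to be made and broken, and read them off the labels in `C[N+:5](=[CH2:9])[N-:2]C(=O)C(F)(F)F.C[C:3]#[C:1]Br>>C[N:5]1[CH2:9][C:3](C)=[C:1](Br)[N:2]1C(=O)C(F)(F)F`. The step drawn here, read from left to right, is a 1,3-dipolar cycloaddition of an azomethine imine to an alkyne. What do you have to make? Two new bonds form, C9-C3 and N2-C1. And what do you have to break? No pair of atoms comes apart: C9-N5 drops to a single bond, and C3-C1 drops to a double bond. Now look at the reacting atoms in `[CH2:9]=[N+:5](C)[N-:2]C(=O)C(F)(F)F`. C9 is a methylene end, double-bonded to N5. N5 carries a methyl group and the formal positive charge, and it is bonded to N2. N2 carries the formal negative charge and a trifluoroacetyl group. In `C[C:3]#[C:1]Br` the triple bond joins C3, which bears a methyl group, to C1, which bears the bromine. What is new in `C[C:3]1=[C:1](Br)[N:2](C(=O)C(F)(F)F)[N:5](C)[CH2:9]1`? You get a five-membered ring of N5, C9, C3, C1 and N2, and both formal charges are gone. C3 now bears C9 and its methyl group, and C1 bears N2 and its bromine. B3LYP-D3(BJ)/def2-SVP, gas phase, for energies, geometries and harmonic frequencies alike; in this class two molecules meet at the saddle point, and both barriers count from the separated molecules. Zero-point energy is what a molecule's vibrations keep at absolute zero; a barrier takes in its change from starting point to saddle point. This step's barrier goes from 9.6 kcal/mol in electronic energy to 10.4 kcal/mol with zero-point energy: by +0.8 kcal/mol. Counted over 392 of the class's steps, the correction has a median of +1.0 kcal/mol; the middle four fifths reach from +0.7 kcal/mol to +1.4 kcal/mol; the step told here lies inside that range. A margin of 0.4 kcal/mol around the electronic barrier plus 1.0 kcal/mol took in at least four in five of these steps: keep it for a further step. Checked on this step itself: 10.6 kcal/mol from the rule, 10.4 kcal/mol from the calculation, a distance of 0.2 kcal/mol, inside the margin.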